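Bonds to account for in `CCC(=O)[C:9]1=[C:5](C(=O)OC)[C@H:8]2O[C@@H:1]1[CH:4]=[CH:3]2>>CCC(=O)[C:9]#[C:5]C(=O)OC.o1[cH:8][cH:3][cH:4][cH:1]1`: C8-C5 and C1-C9 break, and no new bond joins atoms that were apart. Everything else is a change of order between atoms already bonded.

Reading the reactant carefully: it is bicyclic with an oxygen bridge, and C8 and C1 are the bridgeheads, each bonded to the bridging oxygen. One carbon path runs from C8 through C5 and C9 to C1, the other from C8 through C3 and C4 to C1. C9 carries the propanoyl group, and C5 carries the methyl ester. C9-C5 is drawn double, and so is C3-C4. The oxygen, C8, C5, C9 and C1 make one five-membered ring; the oxygen, C8, C3, C4 and C1 make a second; the six carbons make a six-membered ring.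

What has to happen? Cut C8-C5 and C1-C9 and the molecule falls into two fragments. C5 and C9 leave as one unit with their substituents, giving the alkyne `CCC(=O)[C:9]#[C:5]C(=O)OC`, with the ketone on one side of the triple bond and the ester on the other. C9-C5 goes from double to triple. The second fragment holds the oxygen, still bonded to C8 and C1, and the five-membered ring that was already there becomes furan, `[cH:4]1[cH:3][cH:8]o[cH:1]1`. C8-C3 rises to a double bond, C4-C1 rises to a double bond, and C3-C4 drops to a single bond. That is three electron pairs reassigned around the six carbons. Read from right to left, the drawing is a Diels-Alder addition of furan across the triple bond. The two breaking bonds differ as drawn: C1-C9 ends at the ketone-bearing carbon, C8-C5 at the ester-bearing carbon.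

How high is the pass for this fragmentation?

Energies are electronic, at B3LYP-D3(BJ)/def2-SVP; the barrier is counted from the minimum at the reactant end of the path; each number in a solvent rests on single points at the gas-phase geometries and is set against the gas phase; 0.5 kcal/mol or less counts as about the same. For the fragmentation, the calculation finds a barrier of 33.6 kcal/mol in the gas phase. For acetonitrile, the conductor-like model lowers the barrier by 2.0 kcal/mol; SMD lowers it by 1.4 kcal/mol. For toluene, the conductor-like model lowers the barrier by 1.0 kcal/mol; SMD lowers it by 0.5 kcal/mol: the second counts as about the same as in the gas phase. Of the two solvents in the conductor-like model, acetonitrile gives the lower barrier, by 1.0 kcal/mol. By charge is meant the IAO charge. The labelled atoms are the bridgehead carbons C1 and C8, the unsubstituted alkene carbons C3 and C4, and the substituted alkene carbons C5 and C9; at them C8-C5 and C1-C9 break, C8-C3 and C4-C1 rise to double bonds, C3-C4 drops to a single bond, and C9-C5 goes from double to triple. Signs aside, the labelled atoms bear about as much charge at the transition state as at the reactant end of the path. Of every 100 steps computed alike whose labelled atoms bear about as much charge, signs aside, at the transition state, acetonitrile in the conductor-like model lowers the barrier in 46, leaves it about the same in 36 and raises it in 18: this step is one of the 46 with the lower barrier; in SMD acetonitrile lowers this step's barrier.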